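`COC(=O)[C:8](/[CH:9]=[CH:1]/c1cccc(F)c1)=[N+:3]=[N-:4]`

I start with the drawing. C8 carries the ester group and also the diazo nitrogens, N3 and then N4. N3 bears the positive formal charge and N4 the negative one. C9, next to C8, carries one hydrogen. C1, the other alkene carbon, carries one hydrogen and the fluorophenyl ring.

The drawn step is `COC(=O)[C:8](/[CH:9]=[CH:1]/c1cccc(F)c1)=[N+:3]=[N-:4]>>COC(=O)[C:8]1=[CH:9][C@@H:1](c2cccc(F)c2)[N:4]=[N:3]1`. N4 reaches over to C1, and C1-N4 forms as the new bond. C1-C9 drops to a single bond. C9-C8 rises to a double bond, and C8-N3 drops to a single bond. The product ring has five atoms: C1, C9, C8, N3 and N4. The step drawn here, read from left to right, is a 1,5-electrocyclisation of a vinyldiazo compound to a 3H-pyrazole.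

The saddle point and the minima on both sides were optimised at B3LYP-D3(BJ)/def2-SVP. Every other level is a single point on those geometries. Two questions are open. What barrier does each level give? How far does each one stand from the geometry's own level?

I need a number now. What follows is electronic energy at B3LYP-D3(BJ)/def2-SVP in the gas phase wherever nothing else is named, with each barrier counted from the minimum at the reactant end of the path. The calculation finds a barrier of 27.9 kcal/mol in electronic energy above the minimum at the reactant end of the path at B3LYP-D3(BJ)/def2-SVP in the gas phase. I take the other levels by name and write each one down. I start with a barrier of 26.0 kcal/mol in electronic energy above the minimum at the reactant end of the path at B3LYP/6-31G(d)//B3LYP-D3(BJ)/def2-SVP in the gas phase. Next comes a barrier of 28.8 kcal/mol in electronic energy above the minimum at the reactant end of the path at B3LYP/def2-SVP//B3LYP-D3(BJ)/def2-SVP in the gas phase. Then I note a barrier of 27.2 kcal/mol in electronic energy above the minimum at the reactant end of the path at B3LYP-D3(BJ)/def2-TZVP//B3LYP-D3(BJ)/def2-SVP in the gas phase. The next single point yields a barrier of 26.8 kcal/mol in electronic energy above the minimum at the reactant end of the path at PBE0-D3(BJ)/def2-TZVP//B3LYP-D3(BJ)/def2-SVP in the gas phase. The list closes with a barrier of 29.4 kcal/mol in electronic energy above the minimum at the reactant end of the path at ωB97X-D/def2-TZVP//B3LYP-D3(BJ)/def2-SVP in the gas phase.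

Now the two ends of the path, in the same order. The step carries a reaction energy in electronic energy between the minima at the two ends of the path at B3LYP-D3(BJ)/def2-SVP in the gas phase that comes to 8.0 kcal/mol. I put down a reaction energy in electronic energy between the minima at the two ends of the path at B3LYP/6-31G(d)//B3LYP-D3(BJ)/def2-SVP in the gas phase that comes to 4.9 kcal/mol. Next stands a reaction energy in electronic energy between the minima at the two ends of the path at B3LYP/def2-SVP//B3LYP-D3(BJ)/def2-SVP in the gas phase that comes to 9.1 kcal/mol. Then comes a reaction energy in electronic energy between the minima at the two ends of the path at B3LYP-D3(BJ)/def2-TZVP//B3LYP-D3(BJ)/def2-SVP in the gas phase that comes to 7.3 kcal/mol. After that I have a reaction energy in electronic energy between the minima at the two ends of the path at PBE0-D3(BJ)/def2-TZVP//B3LYP-D3(BJ)/def2-SVP in the gas phase that comes to 2.1 kcal/mol. I finish this list with a reaction energy in electronic energy between the minima at the two ends of the path at ωB97X-D/def2-TZVP//B3LYP-D3(BJ)/def2-SVP in the gas phase that comes to 0.8 kcal/mol.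

Now I go back to the barrier and take the shifts, one level at a time. In electronic energy in the gas phase, the change from B3LYP-D3(BJ)/def2-SVP to B3LYP/6-31G(d)//B3LYP-D3(BJ)/def2-SVP lowers the barrier, counted from the minimum at the reactant end of the path, by 1.9 kcal/mol. What does the dispersion term do? At B3LYP-D3(BJ)/def2-SVP, in electronic energy, the D3(BJ) dispersion term moves the barrier, counted from the minimum at the reactant end of the path, by 0.9 kcal/mol, which counts as about the same. I move on to the next basis set. In electronic energy in the gas phase, the change from B3LYP-D3(BJ)/def2-SVP to B3LYP-D3(BJ)/def2-TZVP//B3LYP-D3(BJ)/def2-SVP moves the barrier, counted from the minimum at the reactant end of the path, by 0.7 kcal/mol, which counts as about the same. Two levels remain. In electronic energy in the gas phase, the change from B3LYP-D3(BJ)/def2-SVP to PBE0-D3(BJ)/def2-TZVP//B3LYP-D3(BJ)/def2-SVP lowers the barrier, counted from the minimum at the reactant end of the path, by 1.1 kcal/mol. In electronic energy in the gas phase, the change from B3LYP-D3(BJ)/def2-SVP to ωB97X-D/def2-TZVP//B3LYP-D3(BJ)/def2-SVP raises the barrier, counted from the minimum at the reactant end of the path, by 1.6 kcal/mol.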